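`C[N+:6]([C-:4](Cl)[CH:3]=[CH2:2])=[CH2:1]>>C[N:6]1[C:4](Cl)=[CH:3][CH2:2][CH2:1]1`

`C[N+:6]([C-:4](F)[CH:3]=[CH2:2])=[CH2:1]>>C[N:6]1[C:4](F)=[CH:3][CH2:2][CH2:1]1`

As drawn, from left to right, either reaction is a 1,5-electrocyclisation of a C-vinyl azomethine ylide.

The single change between the two structures is the atom on C4: chlorine in the chloro member, fluorine in the fluoro member. In each reactant N6 carries a positive formal charge, a methyl group and a double bond to the methylene end C1. C4, bonded to N6, carries a negative formal charge and a vinyl group, in which C3 is joined to the terminal C2 by a double bond. In both reactions C1-C2 forms, and no bond breaks as drawn. N6-C1 drops to a single bond, C3-C2 drops to a single bond, and C4-C3 rises to a double bond. The halogen stands on neither end of the new bond: C4 is bonded to C3, and C3 to C2. Each product is a neutral five-membered ring of N6, C1, C2, C3 and C4, with the methyl group on N6 and the halogen on C4.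

A barrier means, for both members, the height above the reactant at its lowest located minimum; each structure is the one optimised in the gas phase, with the solvent model added by a single-point calculation; at 1.0 kcal/mol or less a gap counts as too close to call; the barriers are given in electronic energy, all of them at B3LYP-D3(BJ)/def2-SVP.

In the gas phase the calculation gives 12.1 kcal/mol for the chloro member and 10.3 kcal/mol for the fluoro member: the two lie 1.8 kcal/mol apart, and the fluoro member has the lower barrier.

In a conductor-like polarizable continuum model of acetonitrile, the chloro member has a barrier of 13.7 kcal/mol and the fluoro member one of 11.8 kcal/mol: the fluoro member has the lower barrier, by 1.9 kcal/mol.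

From the gas phase to the conductor-like model of acetonitrile the chloro member's barrier moves by +1.6 kcal/mol and the fluoro member's by +1.5 kcal/mol: the gap (the fluoro member's barrier less the chloro member's) goes from -1.8 kcal/mol to -1.9 kcal/mol and so moves by 0.1 kcal/mol.

For the 141 pairs counted in this class, which 99 reactions make up, by size, the median move is 0.3 kcal/mol for a barrier and 0.3 kcal/mol for a gap, and eight gaps of ten move by 0.9 kcal/mol or less; among the 72 pairs with a called gap in the gas phase the order is the same in the conductor-like model of acetonitrile for 54, the other way round for none and too close to call for 18; this pair is one of those counted.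

Where a further pair of the class comes in, the gap in the conductor-like model of acetonitrile is estimated as the gap in the gas phase, plus or minus 0.9 kcal/mol in eight cases of ten; a barrier's own median move, 0.3 kcal/mol, does not exceed a gap's 0.3 kcal/mol; the 0.9 kcal/mol comes from the spread of the gaps' moves and says nothing of the error of the continuum model.

This pair's own move of the gap, 0.1 kcal/mol, lies within the 0.9 kcal/mol that covers eight cases of ten; the fluoro member has the lower barrier in the gas phase and in the conductor-like model of acetonitrile alike: the order holds.

How often such an estimate holds was counted on some computed cases of the class; for further cases it may hold less often.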